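I look at the drawing: `O(C)c1c(-c2nc(n[n:9]c2)N(C)Cc2nc(c(C)s2)C)c(OC)ccc1.c1cc([CH2:3][Br:4])ccc1F>>[n+:9]1(cc(nc(N(C)Cc2sc(c(C)n2)C)n1)-c1c(OC)cccc1OC)[CH2:3]c1ccc(cc1)F.[Br-:4]`

The substrate has a six-membered ring with three nitrogens. N9 is one of them, and its two ring neighbours are a carbon bearing one hydrogen and a second ring nitrogen. Beyond that carbon stands the ring carbon that carries the dimethoxyphenyl group. Beyond the second nitrogen stands the ring carbon that carries a tertiary amino group, with one methyl arm and one dimethylthiazolylmethyl arm. C3 is a methylene carbon. It bears Br4 and a phenyl ring with a fluorine para to C3. Two bonds change: N9-C3 forms and C3-Br4 breaks. In the product N9 carries a positive formal charge and Br4 is a bromide anion.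

In kind, the step is a displacement of halide from an alkyl halide by the ring nitrogen of a pyridine-type heteroarene.

How high is the barrier of this one saddle point? In which kind of energy do I quote it? From where do I count it?

I fix my terms now: barriers start from the separated molecules, in gas-phase electronic energy, save where noted. Behind energies and structures stands OrbMol v2, a neural network potential. The step has a barrier that comes to 16.2 kcal/mol in electronic energy above the separated molecules. The path started from one starting conformer.

On to the kind of energy. I go from the bare electronic energy straight to free energy. The low modes after Grimme work like this: each vibration's entropy lies between that of a harmonic oscillator and that of a free rotor, the softer the vibration the closer to the rotor, while zero-point energy and enthalpy stay harmonic. On the scale of free energy (low modes treated after Grimme, 1 atm and 298 K), the barrier from the isolated molecules is 16.1 kcal/mol higher than in electronic energy. I write down a barrier that comes to 32.3 kcal/mol in free energy above the isolated molecules.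

Now the other question, the zero. I leave the separate molecules and take the second zero. From the two partners' complex the electronic barrier is 15.1 kcal/mol higher than from the separate molecules. For the same saddle point I note a barrier that comes to 31.3 kcal/mol in electronic energy above the complex of the two partners. Turning to free energy once more, I note a barrier that comes to 31.6 kcal/mol in free energy above the two partners' complex. The potential was built to copy ωB97M-V in def2-TZVPD.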